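I start from the drawing: `O=C(c1c[cH:10][cH:5][cH:11][c:1]1[O:4][CH2:8][CH:7]=[CH2:3])C(F)(F)F>>O=C(C1=C[CH:10]=[CH:5][C@@H:11]([CH2:3][CH:7]=[CH2:8])[C:1]1=[O:4])C(F)(F)F`.

The forecaster thought of the six-membered carbon ring before anything else. It reasoned that the ring's aromaticity would be sacrificed in this step.

As drawn, from left to right, this step is a Claisen-type [3,3]-sigmatropic rearrangement of an allyl vinyl or allyl aryl ether, sulfide or amine.

I read the left side atom by atom. C1 is a ring carbon and carries O4. O4 is joined to C8, a methylene end. C8 is joined to C7, and C7 is double-bonded to C3, the other methylene end. C11 is the ring carbon next to C1 and bears a hydrogen. The other ring neighbour of C1 carries the trifluoroacetyl group.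

Now the right side. C11 is tetrahedral and carries the three-carbon chain through C3. O4 is a ketone oxygen on C1. The ring is still six-membered, and it now holds two carbon-carbon double bonds.

That gives me the bookkeeping, and I commit to it. C11-C3 forms. O4-C8 breaks. C1-O4 rises to a double bond. C8-C7 rises to a double bond. C7-C3 drops to a single bond. In the ring, C11-C5 drops to a single bond and C5-C10 rises to a double bond. The atoms C11, C1, O4, C8, C7 and C3 make up the ring of the transition state. At the saddle point these six atoms lie roughly as in the boat form of cyclohexane.

Back to the forecaster. It reasoned that a tetrahedral C11 would leave the product uphill of the ether. It expected that uphill step to push the transition state toward the product side. It also expected this shift to keep a symmetric-looking geometry. The forecaster pictured O4-C8 stretched past a normal single bond. The forecaster pictured C11-C3 as still long. The forecaster concluded that the transition state would be central in character despite the uphill step.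

The barrier came next in its reasoning. The forecaster reasoned that a boat would pay for eclipsing and for poorer overlap than a chair. It judged that the lost stabilization of the aromatic ring would add to the barrier. The forecaster reasoned that the trifluoroacetyl group would trim the barrier by a little. The forecaster inferred one value for the barrier and one distance for each of the two bonds.

Now the calculation, and I fix the footing for its energies: the setting, unless another is named: electronic energy, ωB97M-V/def2-TZVP//B3LYP-D3(BJ)/def2-SVP, the gas phase, with a barrier measured from the reactant at its lowest located minimum. What does the whole step cost? The calculation arrives at a reaction energy of 9.7 kcal/mol in electronic energy between the reactant and the product, each at its lowest located minimum at ωB97M-V/def2-TZVP//B3LYP-D3(BJ)/def2-SVP in the gas phase.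

How high is the pass? Level after level on the same structures (the saddle point and the minima on both sides, from B3LYP-D3(BJ)/def2-SVP), the barrier in electronic energy above the reactant at its lowest located minimum in the gas phase reads 35.8 kcal/mol at B3LYP-D3(BJ)/def2-SVP, 34.3 kcal/mol at B3LYP-D3(BJ)/6-31G(d), 44.7 kcal/mol at M06-2X/6-31G(d), 44.7 kcal/mol at M06-2X/def2-TZVP and 43.5 kcal/mol at ωB97M-V/def2-TZVP. The blind forecast of 37.0 kcal/mol for the barrier in electronic energy above the reactant at its lowest located minimum at ωB97M-V/def2-TZVP//B3LYP-D3(BJ)/def2-SVP in the gas phase proved 6.5 kcal/mol too low.

What does a surrounding medium do to that climb? At B3LYP-D3(BJ)/def2-SVP, in electronic energy, the SMD (solvation model based on density) continuum model of acetonitrile in place of the gas phase lowers the barrier, counted from the reactant at its lowest located minimum, by 2.1 kcal/mol. At B3LYP-D3(BJ)/def2-SVP, in electronic energy, the SMD (solvation model based on density) continuum model of toluene in place of the gas phase moves the barrier, counted from the reactant at its lowest located minimum, by 1.0 kcal/mol: the two values count as about the same.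

I turn to the geometry, and I take the breaking bond to begin with. I note an O4-C8 distance of 1.43 Å at the reactant end of the path and an O4-C8 distance of 2.25 Å at the transition state. The forecast of 1.96 Å for O4-C8 proved 0.29 Å too short.

Now the new bond. The optimised structures have a C11-C3 distance of 1.57 Å at the product end of the path and a C11-C3 distance of 2.27 Å at the transition state. For this distance, the forecast of 2.22 Å for C11-C3 proved 0.05 Å too short, which counts as a hit.

Distances are one measure, and I want a second one. Bond orders and charges need their meaning stated: charges are IAO charges and bond orders are Wiberg bond orders in the IAO basis, at B3LYP-D3(BJ)/def2-SVP. The two bonds drawn as changing stand with C11-C3 with a bond order of 0.34 at the transition state and O4-C8 with a bond order of 0.22. Around C1 I find C1-O4 with a bond order of 1.51 and C11-C1 with a bond order of 1.16. Further round the ring sit C11-C5 with a bond order of 1.30 and C5-C10 with a bond order of 1.52. The three-carbon chain has C8-C7 with a bond order of 1.55 and C7-C3 with a bond order of 1.42.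

What sits on the two ends of the breaking bond? The calculation has a charge of -0.32 e on O4 at the reactant end of the path and a charge of -0.45 e on O4 at the transition state. The other end carries a charge of -0.04 e on C8 at the reactant end of the path and a charge of -0.15 e on C8 at the transition state.

Now the course of the path. Along the path the bonds change in one stage. Along the path O4-C8 changes before C11-C3.

How far has each bond come at the top? C11-C3 has covered 37% of the way to its product bond order at the transition state. O4-C8 has covered 77% of the way to its product bond order. The two forming and breaking bonds have made 57% of their change in bond order on average. The blind forecast that the transition state would be central holds: the saddle point is central.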